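What leaves this ring, and at what price: that would be the forecaster's first thought on seeing the structures. The step as drawn is `C[C@@H:9]1[CH:7]=[C:4](c2cccc(F)c2)[CH2:8][C:1]1=[O:2]>>C/[CH:9]=[CH:7]\[C:4](c1cccc(F)c1)=[CH2:8].[C-:1]#[O+:2]`. As drawn, from left to right, this step is a cheletropic loss of carbon monoxide from a cyclic ketone to a diene.

What can be read off the drawing? The ring has five atoms: C1, C8, C4, C7 and C9. C1 carries O2 and stands between C8 and C9. C9 carries a methyl group, C4 carries the fluorophenyl group, and C7 and C4 share the ring double bond. The bonds C8-C1 and C9-C1 break, C9-C7 and C4-C8 rise to double bonds, C1-O2 rises to a triple bond, and C7-C4 drops to a single bond.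

The forecaster reasoned that the cost would lie in two carbon-carbon bonds stretched before the diene and the carbon monoxide would pay back. It judged that the two cleavages should be unequal. The forecaster reasoned that the methyl group on C9 would stabilise partial radical or cationic character at that end. It concluded that C9-C1 should be the longer bond and C8-C1 the shorter. The forecaster judged that the fluorophenyl group would help the C8 end once C4-C8 had substantially formed, and that this would leave the ordering unchanged. It pictured both bonds stretched beyond a single bond and short of separation. The forecaster expected the transition state to sit midway along the path because carbon monoxide and a conjugated diene would form.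

Start with the two bonds that break. The calculation has C9-C1 measuring 1.54 Å at the reactant end of the path and C8-C1 measuring 1.53 Å. How far has the bond to the methyl-bearing carbon stretched? The optimised structure shows C9-C1 measuring 2.13 Å at the transition state. The forecast of 2.25 Å for C9-C1 came out 0.12 Å too long, which counts as a hit. And the bond to the methylene end? Here the structure shows C8-C1 measuring 2.16 Å. The forecast of 2.05 Å for C8-C1 came out 0.11 Å too short, which counts as a hit. Set side by side, C9-C1 at the transition state, 2.13 Å, and C8-C1, 2.16 Å, are about the same.

How much of each bond remains? Here the bond orders are of Wiberg's kind, in the IAO basis and the charges are IAO charges, at B3LYP-D3(BJ)/def2-SVP. The same structure carries a bond order of 0.38 for C9-C1 at the transition state and a bond order of 0.39 for C8-C1. Across the carbon chain it carries a bond order of 1.40 for C9-C7, a bond order of 1.39 for C4-C8 and a bond order of 1.38 for C7-C4. Next comes a bond order of 2.26 for C1-O2. As for C1, the path leads from a charge of 0.39 e on C1 at the reactant end of the path to a charge of 0.20 e on C1 at the transition state.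

Where on the path does the transition state stand? On average the two breaking bonds stand at 60% of their change in bond order. Along the path C8-C1 and C9-C1 change together. The path has a single stage. The blind forecast that the transition state would be central holds: this is a central transition state.

What remains to be known is the energy, and its convention has to be fixed: the level is ωB97M-V/def2-TZVP//B3LYP-D3(BJ)/def2-SVP in the gas phase and the energies are given in electronic energy, unless something else is named; a barrier is counted from the minimum at the reactant end of the path. For the step as a whole, the calculation gives a reaction energy in electronic energy between the minima at the two ends of the path at ωB97M-V/def2-TZVP//B3LYP-D3(BJ)/def2-SVP in the gas phase that comes to 25.3 kcal/mol. And the barrier? Keeping the structures of the saddle point and of the minima on both sides as B3LYP-D3(BJ)/def2-SVP gave them, the barrier in electronic energy above the minimum at the reactant end of the path in the gas phase is 58.0 kcal/mol at B3LYP-D3(BJ)/def2-SVP, 55.9 kcal/mol at B3LYP-D3(BJ)/6-31G(d), 59.7 kcal/mol at M06-2X/6-31G(d), 58.1 kcal/mol at M06-2X/def2-TZVP and 60.2 kcal/mol at ωB97M-V/def2-TZVP. The blind forecast of 47.0 kcal/mol for the barrier in electronic energy above the minimum at the reactant end of the path at ωB97M-V/def2-TZVP//B3LYP-D3(BJ)/def2-SVP in the gas phase came out 13.2 kcal/mol too low.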